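Here is the board, `FC(F)(F)c1ccc([C:1](=[CH:8]/[CH:2]=[CH2:6])/[CH:5]=[CH:9]\[CH3:7])cc1>>FC(F)(F)c1ccc([C:1](/[CH:8]=[CH:2]\[CH3:6])=[CH:5]/[CH:9]=[CH2:7])cc1`. H7-C7 breaks and H7-C6 forms. As drawn, from left to right, this step is a [1,7]-sigmatropic hydrogen shift.

Let us walk the chain from C7 through C9, C5, C1, C8 and C2 to C6. On the left, C7 is a methyl carbon with H7 among its three hydrogens, C6 is a methylene end, and the aryl ring with the trifluoromethyl group stands on C1. On the right, the two ends have traded roles: C6 is the methyl carbon and C7 the methylene end. The drawn bonds shift along the chain as well. C7-C9 rises to a double bond and C9-C5 drops to a single bond. C5-C1 rises to a double bond and C1-C8 drops to a single bond. C8-C2 rises to a double bond and C2-C6 drops to a single bond. Strip off the labels and both sides are one compound, `C=C/C=C(\C=C/C)c1ccc(C(F)(F)F)cc1`.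

So what do we ask? How high is the saddle point that carries H7 across? Which kind of energy do we quote, and from which minimum do we count?

We need a convention first: what follows is electronic energy at ωB97M-V/def2-TZVP on geometries from B3LYP-D3(BJ)/def2-SVP in the gas phase wherever nothing else is named, with each barrier counted from the reactant at its lowest located minimum. The calculation places the saddle point at a barrier of 27.3 kcal/mol in electronic energy above the reactant at its lowest located minimum at ωB97M-V/def2-TZVP//B3LYP-D3(BJ)/def2-SVP in the gas phase.

Now we go through the kinds of energy, one at a time. Zero-point energy is the vibrational energy that a molecule retains even in its lowest vibrational state. With that term included, we arrive at a barrier of 25.1 kcal/mol in electronic energy with zero-point energy above the reactant at its lowest located minimum at ωB97M-V/def2-TZVP//B3LYP-D3(BJ)/def2-SVP in the gas phase. Going from electronic energy to electronic energy with zero-point energy at B3LYP-D3(BJ)/def2-SVP in the gas phase lowers the barrier, counted from the reactant at its lowest located minimum, by 2.2 kcal/mol.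

Enthalpy comes next, and here we have a barrier of 24.1 kcal/mol in enthalpy above the reactant at its lowest located minimum at ωB97M-V/def2-TZVP//B3LYP-D3(BJ)/def2-SVP in the gas phase. Going from electronic energy to enthalpy at B3LYP-D3(BJ)/def2-SVP in the gas phase lowers the barrier, counted from the reactant at its lowest located minimum, by 3.2 kcal/mol.

On to free energy, where the harmonic treatment gives a barrier of 26.8 kcal/mol in free energy (harmonic, 1 atm) above the reactant at its lowest located minimum at ωB97M-V/def2-TZVP//B3LYP-D3(BJ)/def2-SVP in the gas phase. Going from electronic energy to free energy (harmonic, 1 atm) at B3LYP-D3(BJ)/def2-SVP in the gas phase moves the barrier, counted from the reactant at its lowest located minimum, by 0.5 kcal/mol, which counts as about the same.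

The low modes get their own treatment, and we write down a barrier of 26.4 kcal/mol in free energy (low modes after Grimme, 1 atm) above the reactant at its lowest located minimum at ωB97M-V/def2-TZVP//B3LYP-D3(BJ)/def2-SVP in the gas phase. Going from electronic energy to free energy (low modes after Grimme, 1 atm) at B3LYP-D3(BJ)/def2-SVP in the gas phase moves the barrier, counted from the reactant at its lowest located minimum, by 0.9 kcal/mol, which counts as about the same.

What about the standard state? For the harmonic treatment we have a barrier of 26.8 kcal/mol in free energy (harmonic, 1 M) above the reactant at its lowest located minimum at ωB97M-V/def2-TZVP//B3LYP-D3(BJ)/def2-SVP in the gas phase. For the treatment of the low modes we have a barrier of 26.4 kcal/mol in free energy (low modes after Grimme, 1 M) above the reactant at its lowest located minimum at ωB97M-V/def2-TZVP//B3LYP-D3(BJ)/def2-SVP in the gas phase.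

From where do we count? Every climb so far starts at the reactant's lowest minimum. The path has a minimum of its own at its reactant end, and from there we write a barrier of 23.6 kcal/mol in electronic energy above the minimum at the reactant end of the path at ωB97M-V/def2-TZVP//B3LYP-D3(BJ)/def2-SVP in the gas phase.

Where does the step lead? We note a 0.0 kcal/mol reaction energy in electronic energy between the minima at the two ends of the path at B3LYP-D3(BJ)/def2-SVP in the gas phase. We also note a -0.1 kcal/mol reaction energy in electronic energy between the minima at the two ends of the path at ωB97M-V/def2-TZVP//B3LYP-D3(BJ)/def2-SVP in the gas phase.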